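`O=[C:6]1[CH:8]=[C:4](C2OCCO2)[C@@H:1]1Cl`

I take the structures in order. The ring as drawn has four atoms. C6 is the carbonyl carbon of that ring and carries the oxygen. C8 is its neighbour and bears one hydrogen. C4 comes next, joined to C8 by the ring double bond, and it carries the dioxolane group. C1 is the saturated ring carbon, with a chlorine and a hydrogen on it, and it is bonded to both C4 and C6.

Now I write the step down: `O=[C:6]1[CH:8]=[C:4](C2OCCO2)[C@@H:1]1Cl>>O=[C:6]=[CH:8]/[C:4](C1OCCO1)=[CH:1]\Cl`.

The step drawn here, read from left to right, is an electrocyclic ring opening of a cyclobutenone to a vinylketene.

I read the changes off the two drawings. C6-C1 breaks. C6-C8 rises to a double bond. C4-C1 rises to a double bond. C8-C4 drops to a single bond. One bond breaks and none forms. The same atoms stand on both sides. C6 keeps its oxygen and ends up with two double bonds, one to that oxygen and one to C8. C1 keeps its chlorine and its hydrogen. C4 keeps the dioxolane group, and that ring appears nowhere in the list of changes. So the chlorine sits on one end of the breaking bond, and the dioxolane sits on the neighbour of that end.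

What should this step cost? From the structures one would expect the two ring ends to rotate in the same sense. The forecaster reasoned that the ring carbons would have to twist before the new pi bonds gained any stabilization. The forecaster thought that losing the conjugation of the carbonyl with the alkene would also cost energy. The forecaster expected the chlorine to help by swinging outward as the bond broke, but mistook the direction: the drawn product has the chlorine cis to C8, so in this step it swings inward. The forecaster judged that the dioxolane group would mostly ride along. Its effect on the barrier should be small. The forecaster concluded that the barrier should lie somewhat below that of a plain cyclobutenone opening. The forecaster expected the transition state to sit roughly midway along the path. The forecaster reasoned that the bond breaking and the rotation would happen together. The path should then run in a single smooth stage with no intermediate.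

Now I need numbers. Energies are given in electronic energy at B3LYP-D3(BJ)/def2-SVP in the gas phase, unless something else is named, and a barrier is counted from the minimum at the reactant end of the path. One more convention: by bond order is meant the Wiberg bond order in the IAO basis.

I take C6-C1 as the bond to watch. I look at it partway up the climb. In the calculation, at 24% of the stretch of the path in which the bonds change the electronic energy at B3LYP-D3(BJ)/def2-SVP in the gas phase is 22.2 kcal/mol above the minimum at the reactant end of the path, with C6-C1 at 1.87 Å (bond order 0.71).

Where does C6-C1 reach the midpoint of its change? C6-C1 is half changed at 48% of the stretch of the path in which the bonds change.

And where is the saddle point? The transition state lies at 55% of that stretch.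

How high is it? The calculation gives a 31.9 kcal/mol barrier in electronic energy above the minimum at the reactant end of the path at B3LYP-D3(BJ)/def2-SVP in the gas phase. Beside that stands a 34.8 kcal/mol barrier in electronic energy above the minimum at the reactant end of the path at ωB97M-V/def2-TZVP//B3LYP-D3(BJ)/def2-SVP in the gas phase.

On the height, the blind forecast of 27.0 kcal/mol for the barrier in electronic energy above the minimum at the reactant end of the path at B3LYP-D3(BJ)/def2-SVP in the gas phase was 4.9 kcal/mol too low. Regarding position, the blind forecast that the transition state would be central holds: judged by how far the bond changes have come, the transition state is central. The forecast that the path would run in one stage holds: the path runs in one stage.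

I go on past the saddle point and look at C6-C1 once more. At 99% of the stretch of the path in which the bonds change the electronic energy at B3LYP-D3(BJ)/def2-SVP in the gas phase is 18.3 kcal/mol above the minimum at the reactant end of the path, with C6-C1 at 2.54 Å (bond order 0.10). At 99% of that stretch the path is not yet at its end: the energy there lies 26.6 kcal/mol above the minimum at the product end of the path. The computed step has a -8.3 kcal/mol reaction energy in electronic energy between the minima at the two ends of the path at B3LYP-D3(BJ)/def2-SVP in the gas phase.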